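Reading the drawing for what is bonded to the reacting atoms: `C[C:9](=[CH2:8])/[CH:2]=[CH:4]/c1ccccc1.N#C[C:7]#[C:1]C#N>>C[C:9]1=[CH:2][C@@H:4](c2ccccc2)[C:1](C#N)=[C:7](C#N)[CH2:8]1`. On the open-chain molecule, C8 is a bare methylene end, and C9, its neighbour, carries a methyl group. C2 has one hydrogen and links C9 to C4, and C4 carries one hydrogen and the phenyl ring. So one end of the four-carbon stretch C8, C9, C2, C4 has only hydrogens on it, and the other has the phenyl ring. In the other molecule, C7 and C1 are the two carbons of the triple bond, each bonded to one cyano group and nothing else.

Two bonds form: C8-C7 and C4-C1. That closes a six-membered ring in the product, with C9, C2, C4, C1, C7 and C8 as its members. C8-C9 drops to a single bond, C2-C4 drops to a single bond, and C9-C2 rises to a double bond. C7-C1 is drawn triple on the left and double on the right. The methyl group stays on C9, both cyano groups stay on their carbons, and the phenyl ring stays on C4. The step drawn here, read from left to right, is a Diels-Alder reaction with an alkyne as the dienophile.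

The saddle point and the minima on both sides were optimised at B3LYP-D3(BJ)/def2-SVP, and every other level here is a single point on those same structures. How high is the barrier for this step? How far does that number differ from level to level? And what about the reaction energy on the same structures? The setting, unless another is named: electronic energy, B3LYP-D3(BJ)/def2-SVP, the gas phase, with a barrier measured from the separated molecules.

Shifts come first. Start with a change of basis set alone: going from B3LYP-D3(BJ)/def2-SVP to B3LYP-D3(BJ)/6-31G(d)//B3LYP-D3(BJ)/def2-SVP, in electronic energy in the gas phase, lowers the barrier, counted from the separated molecules, by 1.4 kcal/mol. Now a second functional, with two basis sets: going from B3LYP-D3(BJ)/def2-SVP to M06-2X/6-311+G(d,p)//B3LYP-D3(BJ)/def2-SVP, in electronic energy in the gas phase, raises the barrier, counted from the separated molecules, by 4.6 kcal/mol. With its other basis set, going from B3LYP-D3(BJ)/def2-SVP to M06-2X/def2-TZVP//B3LYP-D3(BJ)/def2-SVP, in electronic energy in the gas phase, raises the barrier, counted from the separated molecules, by 6.5 kcal/mol. Then a third functional, again with two basis sets: going from B3LYP-D3(BJ)/def2-SVP to ωB97X-D/6-311+G(d,p)//B3LYP-D3(BJ)/def2-SVP, in electronic energy in the gas phase, raises the barrier, counted from the separated molecules, by 5.1 kcal/mol. With its other basis set, going from B3LYP-D3(BJ)/def2-SVP to ωB97X-D/def2-SVP//B3LYP-D3(BJ)/def2-SVP, in electronic energy in the gas phase, raises the barrier, counted from the separated molecules, by 4.2 kcal/mol.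

Now the barriers themselves, in the same order, with the geometry's own level at the head. Level after level on the same structures (the saddle point and the minima on both sides, from B3LYP-D3(BJ)/def2-SVP), the barrier in electronic energy above the separated molecules in the gas phase reads 8.0 kcal/mol at B3LYP-D3(BJ)/def2-SVP, 6.6 kcal/mol at B3LYP-D3(BJ)/6-31G(d), 12.6 kcal/mol at M06-2X/6-311+G(d,p), 14.5 kcal/mol at M06-2X/def2-TZVP, 13.1 kcal/mol at ωB97X-D/6-311+G(d,p) and 12.2 kcal/mol at ωB97X-D/def2-SVP.

Now the reaction energies, in that order again. The step comes with a reaction energy of -63.1 kcal/mol in electronic energy between the separate, relaxed molecules of the two sides at B3LYP-D3(BJ)/def2-SVP in the gas phase. The next entry is a reaction energy of -64.2 kcal/mol in electronic energy between the separate, relaxed molecules of the two sides at B3LYP-D3(BJ)/6-31G(d)//B3LYP-D3(BJ)/def2-SVP in the gas phase. The pair after that shows a reaction energy of -66.2 kcal/mol in electronic energy between the separate, relaxed molecules of the two sides at M06-2X/6-311+G(d,p)//B3LYP-D3(BJ)/def2-SVP in the gas phase and a reaction energy of -63.9 kcal/mol in electronic energy between the separate, relaxed molecules of the two sides at M06-2X/def2-TZVP//B3LYP-D3(BJ)/def2-SVP in the gas phase. The closing pair shows a reaction energy of -69.0 kcal/mol in electronic energy between the separate, relaxed molecules of the two sides at ωB97X-D/6-311+G(d,p)//B3LYP-D3(BJ)/def2-SVP in the gas phase and a reaction energy of -73.2 kcal/mol in electronic energy between the separate, relaxed molecules of the two sides at ωB97X-D/def2-SVP//B3LYP-D3(BJ)/def2-SVP in the gas phase.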